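Student: Can you take me through this step? `O(C(=O)[C@@H](C[N:8](CCC[CH2:4][Br:1])C1CCCCC1)n1c(=O)n2CC=C[C@H](C(=O)NC[C@H]3CC[C@H](N)CC3)n2c1=O)C>>C(NC([C@H]1C=CCn2n1c(n(c2=O)[C@@H](C(=O)OC)C[N+:8]1(C2CCCCC2)CCC[CH2:4]1)=O)=O)[C@H]1CC[C@H](N)CC1.[Br-:1]`

Tutor: How high is the barrier between those two drawings? The drawing shows a displacement of bromide by an amine of the same chain, which closes a ring.

Read the left side with care. N8 carries three carbon groups and no hydrogen: a cyclohexyl ring, a chain of four carbons whose terminal methylene is C4, and a methylene that links N8 to the carbon bearing the ester group. C4 has two hydrogens and is bonded to Br1 and to the rest of the chain. Two bonds change: N8-C4 forms and C4-Br1 breaks.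

Now the right side. N8 has four carbon neighbours and a formal positive charge, and Br1 is a separate anion. The new ring has five members, one nitrogen and four carbons. The primary amino group on the second cyclohexane ring, the amide and the ring double bond all stay as drawn, and no bond of theirs changes in this step.

So the questions are these. How long are the two reacting bonds at the saddle point? How far has each one changed there? And where does the step finish?

The reactant has C4-Br1 of length 1.95 Å at the reactant end. The saddle point shows lengths of 1.98 Å for N8-C4 and 2.53 Å for C4-Br1 in the transition structure. The product has N8-C4 at 1.52 Å in the path's last minimum.

Wiberg bond orders come from GFN2-xTB. How far has each bond changed at the saddle point? The computed structure has N8-C4 with a bond order of 0.37 in the transition state and C4-Br1 with a bond order of 0.52.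

Now for the energy. Energies and coordinates rest on a neural network potential named OrbMol v2. Energies are gas-phase free energy (1 atm, 298 K, low modes after Grimme), counted from the starting minimum, unless said otherwise. The step has a 31.2 kcal/mol barrier. For the ring and the bromide on the right, the calculation returns a reaction energy that comes to 6.7 kcal/mol between the path's two minima, the products staying together as an ion pair. The barrier belongs to one starting conformer. The potential mimics ωB97M-V in def2-TZVPD. The reaction energy is uphill only because nothing solvates the ions in the gas phase: in a polar solvent such a ring closure runs downhill, to the ammonium salt.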